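`C/[CH:2]=[CH:9]\[CH:7]=[CH2:5].C1CC([CH:6]=[O:3])C1`

A methyl group sits on C2, at one end of the diene, and a cyclobutyl ring sits on C6, the aldehyde carbon: `C/[CH:2]=[CH:9]\[CH:7]=[CH2:5].C1CC([CH:6]=[O:3])C1>>C[C@H:2]1[CH:9]=[CH:7][CH2:5][O:3][C@H:6]1C1CCC1`. C5, at the other end of the diene, is a bare methylene end, and O3 carries nothing but its link to C6. The step drawn here, read from left to right, is a hetero-Diels-Alder reaction of a diene with a heterodienophile. C2-C6 forms, C5-O3 forms, and a six-membered ring with one oxygen in it closes. C6-O3 drops to a single bond, C2-C9 drops to a single bond, C7-C5 drops to a single bond, and C9-C7 rises to a double bond. The transition state of this path is exo.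

The forecaster reasoned that no acid activates the carbonyl. It reasoned that the aldehyde would be a poor two-atom partner for a diene with only a methyl group on it. The forecaster expected a barrier above that of an all-carbon reaction of comparable parts. It thought the methyl group on the inner side of the cis double bond would push the barrier up further. The forecaster reasoned that two new sigma bonds should pay for two lost pi bonds. It thought the carbonyl pi bond a strong one to give up. The substituents on neighbouring ring carbons should also cost something. The forecaster expected energy to be released on balance.

Now the climb itself. Unless something else is named, an energy here is an electronic energy at ωB97M-V/def2-TZVP on geometries from B3LYP-D3(BJ)/def2-SVP in the gas phase and a barrier is counted from the separated molecules. For this saddle point the calculation gives a 30.7 kcal/mol barrier above the separated molecules, in electronic energy at ωB97M-V/def2-TZVP//B3LYP-D3(BJ)/def2-SVP in the gas phase. The blind forecast of 31.0 kcal/mol for the barrier in electronic energy above the separated molecules at ωB97M-V/def2-TZVP//B3LYP-D3(BJ)/def2-SVP in the gas phase proved 0.3 kcal/mol too high, which counts as a hit.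

The climb can also start from the two partners sitting in their complex, and from there the path shows a 33.6 kcal/mol barrier above the complex of the two partners, in electronic energy at ωB97M-V/def2-TZVP//B3LYP-D3(BJ)/def2-SVP in the gas phase. Counted from the complex of the two partners the barrier in electronic energy at B3LYP-D3(BJ)/def2-SVP in the gas phase is 4.3 kcal/mol higher than counted from the separated molecules. Keep basis-set superposition in mind: with a double-zeta basis, partners that sit close use each other's basis functions, so the complex and the saddle point both come out a few kcal/mol too low relative to the separated molecules.

Next come the same geometries at other levels. With the saddle point and the minima on both sides kept as optimised at B3LYP-D3(BJ)/def2-SVP, the barrier in electronic energy above the separated molecules in the gas phase comes to 25.7 kcal/mol at B3LYP-D3(BJ)/def2-SVP, 34.5 kcal/mol at B3LYP/6-31G(d), 24.9 kcal/mol at B3LYP-D3(BJ)/6-31G(d), 30.5 kcal/mol at M06-2X/def2-TZVP and 30.7 kcal/mol at ωB97M-V/def2-TZVP. Going from B3LYP-D3(BJ)/def2-SVP to B3LYP/6-31G(d)//B3LYP-D3(BJ)/def2-SVP, in electronic energy in the gas phase, raises the barrier, counted from the separated molecules, by 8.8 kcal/mol. Likewise, going from B3LYP-D3(BJ)/def2-SVP to M06-2X/def2-TZVP//B3LYP-D3(BJ)/def2-SVP, in electronic energy in the gas phase, raises the barrier, counted from the separated molecules, by 4.8 kcal/mol. Finally, going from B3LYP-D3(BJ)/def2-SVP to B3LYP-D3(BJ)/6-31G(d)//B3LYP-D3(BJ)/def2-SVP, in electronic energy in the gas phase, moves the barrier, counted from the separated molecules, by 0.8 kcal/mol: the two values count as about the same.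

Where does the step lead? The path closes with a reaction energy that comes to -24.3 kcal/mol between the minima at the two ends of the path, in electronic energy at ωB97M-V/def2-TZVP//B3LYP-D3(BJ)/def2-SVP in the gas phase. The same path carries a reaction energy that comes to -21.3 kcal/mol between the minima at the two ends of the path, in electronic energy at B3LYP-D3(BJ)/def2-SVP in the gas phase. The separate molecules have a reaction energy that comes to -26.9 kcal/mol between the separate, relaxed molecules of the two sides, in electronic energy at ωB97M-V/def2-TZVP//B3LYP-D3(BJ)/def2-SVP in the gas phase. The blind forecast of -17.0 kcal/mol for the reaction energy in electronic energy between the separate, relaxed molecules of the two sides at ωB97M-V/def2-TZVP//B3LYP-D3(BJ)/def2-SVP in the gas phase proved 9.9 kcal/mol too high.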